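Two bonds carry this reaction: in `O=[N+]([O-])c1cccc([CH2:1][C:4][Cl:9])c1>>O=[N+]([O-])c1cccc(/[CH:1]=[CH:4]\[Cl:9])c1`, H1-C1 breaks and H1-C4 forms. C1-C4 rises to a double bond in the same step. The step drawn here, read from left to right, is a 1,2-shift of hydrogen in a singlet carbene.

As drawn, C4 holds Cl9 and no hydrogen in the reactant, while C1 holds two hydrogens, H1 among them, and the ring with the nitro group. What has to be known before anyone speaks of "the barrier"? How high does the saddle point stand above the reactant? Does that height stay put when the kind of energy changes? Does it stay put when the level changes? And where does the step end?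

Any height needs a convention. What follows is electronic energy at ωB97M-V/def2-TZVP on geometries from B3LYP-D3(BJ)/def2-SVP in the gas phase wherever nothing else is named, with each barrier counted from the reactant at its lowest located minimum. On those terms the step faces a barrier of 11.4 kcal/mol in electronic energy above the reactant at its lowest located minimum at ωB97M-V/def2-TZVP//B3LYP-D3(BJ)/def2-SVP in the gas phase.

Every number from here on belongs to that one saddle point; what differs is what each number counts. Zero-point energy is the vibrational energy that a molecule keeps even in its lowest state. Counting it, the calculation reaches a barrier of 9.7 kcal/mol in electronic energy with zero-point energy above the reactant at its lowest located minimum at ωB97M-V/def2-TZVP//B3LYP-D3(BJ)/def2-SVP in the gas phase. What does enthalpy say? With enthalpy the step shows a barrier of 9.4 kcal/mol in enthalpy above the reactant at its lowest located minimum at ωB97M-V/def2-TZVP//B3LYP-D3(BJ)/def2-SVP in the gas phase.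

Free energy calls for choices of treatment. Treated harmonically, the step has a barrier of 10.5 kcal/mol in free energy (harmonic, 1 atm) above the reactant at its lowest located minimum at ωB97M-V/def2-TZVP//B3LYP-D3(BJ)/def2-SVP in the gas phase. With the other standard state, the harmonic treatment brings a barrier of 10.5 kcal/mol in free energy (harmonic, 1 M) above the reactant at its lowest located minimum at ωB97M-V/def2-TZVP//B3LYP-D3(BJ)/def2-SVP in the gas phase. What of the low modes? Handled after Grimme, they bring a barrier of 10.1 kcal/mol in free energy (low modes after Grimme, 1 atm) above the reactant at its lowest located minimum at ωB97M-V/def2-TZVP//B3LYP-D3(BJ)/def2-SVP in the gas phase. Switching the standard state there yields a barrier of 10.1 kcal/mol in free energy (low modes after Grimme, 1 M) above the reactant at its lowest located minimum at ωB97M-V/def2-TZVP//B3LYP-D3(BJ)/def2-SVP in the gas phase.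

Is the height tied to one method? The geometries stay fixed for this test. The barrier in electronic energy above the reactant at its lowest located minimum in the gas phase, always with the saddle point and the minima on both sides as optimised at B3LYP-D3(BJ)/def2-SVP, comes to 10.7 kcal/mol at B3LYP-D3(BJ)/def2-SVP, 12.0 kcal/mol at B3LYP/6-31G(d), 10.6 kcal/mol at M06-2X/6-311+G(d,p), 10.4 kcal/mol at M06-2X/def2-TZVP and 11.4 kcal/mol at ωB97M-V/def2-TZVP. Each figure still needs checking against the level that produced the geometries. Going from B3LYP-D3(BJ)/def2-SVP to B3LYP/6-31G(d)//B3LYP-D3(BJ)/def2-SVP, in electronic energy in the gas phase, raises the barrier, counted from the reactant at its lowest located minimum, by 1.3 kcal/mol. Going from B3LYP-D3(BJ)/def2-SVP to M06-2X/6-311+G(d,p)//B3LYP-D3(BJ)/def2-SVP, in electronic energy in the gas phase, moves the barrier, counted from the reactant at its lowest located minimum, by 0.1 kcal/mol, which counts as about the same. Going from B3LYP-D3(BJ)/def2-SVP to M06-2X/def2-TZVP//B3LYP-D3(BJ)/def2-SVP, in electronic energy in the gas phase, moves the barrier, counted from the reactant at its lowest located minimum, by 0.3 kcal/mol, which counts as about the same.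

Where does the step lead? The path shows a -64.5 kcal/mol reaction energy in electronic energy between the minima at the two ends of the path at B3LYP-D3(BJ)/def2-SVP in the gas phase. The step has a -59.2 kcal/mol reaction energy in electronic energy between the minima at the two ends of the path at ωB97M-V/def2-TZVP//B3LYP-D3(BJ)/def2-SVP in the gas phase.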